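An amino group sits on one reacting carbon and a hydroxyl-bearing carbon stands next to it in `C=[C:3]=[C:1](/[C:9](O)=C/C)[NH2:2]>>C=[C:3]([C-:1]=[NH2+:2])/[C:9](O)=C/C`. In this step, as in every member of its class, a carbon-carbon bond forms, a carbon-carbon bond breaks, a carbon-nitrogen single bond becomes a double bond and a carbon-carbon double bond becomes a single bond; the members are steps that start from one molecule, all from a public data set and recomputed here. The sorting looks at the changing bonds and at which of them share an atom, at nothing beyond in the molecule; the members hold up to 10 non-hydrogen atoms.

The reactant is an open-chain allene of six carbons with no formal charge. Its cumulated unit runs from a terminal methylene through the central carbon C3 to C1. C3 has no hydrogen and no substituent of its own. C1 carries two substituents: the amino nitrogen N2, which has two hydrogens, and C9. C9 is an enol carbon, bearing a hydroxyl group and a double bond to a methine carbon, and that methine carbon carries a methyl group. In the reactant, C1-C3 is a double bond and C1-N2 a single bond.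

In the step, C9 exchanges one neighbour for another: the C9-C1 bond breaks and a new C9-C3 bond forms. C1-C3 drops to a single bond, and C1-N2 rises to a double bond. At the saddle point, three of the four labelled atoms, C1, C3 and C9, form a ring, and N2 lies outside it. New in the product are the substituent C9 on C3 and a pair of formal charges: C1, now bonded only to C3 and N2, bears the negative charge, and N2 bears the positive one.

In this class one molecule passes through the saddle point; level, geometries and harmonic frequencies: B3LYP-D3(BJ)/def2-SVP; an ideal gas, 298.15 K, 1 atm; barriers count from the minimum at the reactant end of the path. Zero-point energy, thermal enthalpy and entropy all change on the way up; the first two changes, and minus the temperature times the third, make the electronic barrier a free energy of activation. This step's barrier: 58.5 kcal/mol in electronic energy, 56.5 kcal/mol in free energy; the correction is -2.0 kcal/mol. 110 steps of the class are counted: their median correction is -1.6 kcal/mol, and four of five run from -2.5 kcal/mol to -0.8 kcal/mol; this step's correction lies inside that range. The rule to carry over: electronic barrier less 1.6 kcal/mol gives the barrier in free energy, within 0.9 kcal/mol for at least four in five counted steps. What the median correction gives here, 56.9 kcal/mol, misses the computed 56.5 kcal/mol by 0.4 kcal/mol: inside the margin.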